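`C[C:2](C)([C:5]#N)[C:3](=O)[NH:6]N`

Four atoms carry the change in this fragmentation: C2, C3, N6 and C5, which at the saddle point form a ring of four reacting atoms. In the reactant `C[C:2](C)([C:5]#N)[C:3](=O)[NH:6]N`, the quaternary carbon C2 bears two methyl groups, the cyano carbon C5 and the carbonyl carbon C3, and C3 in turn is bonded to N6 of the hydrazide group. The products are `C[C:2](C)=[C:3]=O` and `N#[C:5][NH:6]N`. Reading one drawing against the other, the cyano group passes from carbon to nitrogen: N6-C5 forms, C2-C5 breaks and N6-C3 breaks, while C2-C3 rises to a double bond. The whole step is `C[C:2](C)([C:5]#N)[C:3](=O)[NH:6]N>>C[C:2](C)=[C:3]=O.N#[C:5][NH:6]N`.

Two bonds break here and one new bond forms, all within one small ring of reacting atoms at the saddle point. How high is the barrier of such a step, and what do the fragments cost relative to the intact hydrazide? A further question belongs to any quoted barrier: how does the number differ when the same optimised structures are evaluated at other levels? For what comes next, the level is B3LYP-D3(BJ)/def2-SVP in the gas phase and the energies are given in electronic energy, unless something else is named; a barrier is counted from the minimum at the reactant end of the path.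

At the geometry's own level the calculation finds a barrier of 85.4 kcal/mol in electronic energy above the minimum at the reactant end of the path at B3LYP-D3(BJ)/def2-SVP in the gas phase. For the two ends of the path it yields a reaction energy in electronic energy between the minima at the two ends of the path at B3LYP-D3(BJ)/def2-SVP in the gas phase that comes to 41.9 kcal/mol.

The nearest relative by name is the same level with the dispersion term left out, evaluated as a single point on each of the optimised structures. There the step has a barrier of 85.6 kcal/mol in electronic energy above the minimum at the reactant end of the path at B3LYP/def2-SVP//B3LYP-D3(BJ)/def2-SVP in the gas phase. As for the role of that term, at B3LYP-D3(BJ)/def2-SVP, in electronic energy, the D3(BJ) dispersion term moves the barrier, counted from the minimum at the reactant end of the path, by 0.1 kcal/mol, which counts as about the same. The accompanying result is a reaction energy in electronic energy between the minima at the two ends of the path at B3LYP/def2-SVP//B3LYP-D3(BJ)/def2-SVP in the gas phase that comes to 39.5 kcal/mol.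

Two further levels remain, again as single points on the same structures. One of them assigns the step a barrier of 88.0 kcal/mol in electronic energy above the minimum at the reactant end of the path at M06-2X/def2-TZVP//B3LYP-D3(BJ)/def2-SVP in the gas phase. Set against the geometry's own level, going from B3LYP-D3(BJ)/def2-SVP to M06-2X/def2-TZVP//B3LYP-D3(BJ)/def2-SVP, in electronic energy in the gas phase, raises the barrier, counted from the minimum at the reactant end of the path, by 2.5 kcal/mol. With it comes a reaction energy in electronic energy between the minima at the two ends of the path at M06-2X/def2-TZVP//B3LYP-D3(BJ)/def2-SVP in the gas phase that comes to 41.9 kcal/mol.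

The remaining level returns a reaction energy in electronic energy between the minima at the two ends of the path at ωB97M-V/def2-TZVP//B3LYP-D3(BJ)/def2-SVP in the gas phase that comes to 43.1 kcal/mol. For the saddle point itself it leads to a barrier of 86.5 kcal/mol in electronic energy above the minimum at the reactant end of the path at ωB97M-V/def2-TZVP//B3LYP-D3(BJ)/def2-SVP in the gas phase.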